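I start with the drawing. The ring in `CC(=O)[C:7]1=[CH:1][CH:9]=[CH:5][C@H:8]1[Si:4](C)(C)C` has five carbons. C8 is its one saturated ring carbon, and it holds the trimethylsilyl group and a hydrogen. C8 has two ring neighbours. C7 bears the acetyl group. C5 bears a hydrogen. The two ring double bonds as drawn are C1-C7 and C5-C9. The silicon has a ring neighbour on each side, so I see two ways for it to move.

Path 1 carries it to C5: `CC(=O)[C:7]1=[CH:1][CH:9]=[CH:5][C@H:8]1[Si:4](C)(C)C>>CC(=O)[C:7]1=[CH:8][C@H:5]([Si:4](C)(C)C)[CH:9]=[CH:1]1`. Here Si4-C8 breaks and Si4-C5 forms. C8-C7 rises to a double bond and C9-C1 rises to a double bond. C5-C9 drops to a single bond and C1-C7 drops to a single bond. The acetyl group stays on C7, and C7 stays a carbon of a ring double bond.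

Path 2 carries it to C7: `CC(=O)[C:7]1=[CH:1][CH:9]=[CH:5][C@H:8]1[Si:4](C)(C)C>>CC(=O)[C@:7]1([Si:4](C)(C)C)[CH:1]=[CH:9][CH:5]=[CH:8]1`. Here Si4-C8 breaks and Si4-C7 forms. C8-C5 rises to a double bond and C1-C9 rises to a double bond. C7-C1 drops to a single bond and C9-C5 drops to a single bond. C7 ends up saturated, holding both the acetyl group and the silicon.

What would one expect from these structures alone? The forecaster reasoned that bringing the silyl group over a carbon with a substituent would cost more than bringing it over a bare carbon. It reasoned that the new bond at C7 would remove the acetyl carbon from the pi system. The forecaster thought that part of that loss would be felt at the saddle point already. The forecaster expected that path 1 would have the lower barrier, and it guessed a size for the gap.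

For the energies, energies are given in electronic energy at ωB97M-V/def2-TZVP//B3LYP-D3(BJ)/def2-SVP in the gas phase, unless something else is named, and a barrier is counted from the reactant at its lowest located minimum. The blind forecast that path 1 would have the lower barrier holds: the barrier in electronic energy above the reactant at its lowest located minimum at ωB97M-V/def2-TZVP//B3LYP-D3(BJ)/def2-SVP in the gas phase on path 1, 12.1 kcal/mol, is lower than that on path 2, 13.2 kcal/mol. On the size of the gap, the blind forecast of 3.0 kcal/mol for the gap by which path 1 would lie below the other, both barriers taken in electronic energy above the reactant at its lowest located minimum at ωB97M-V/def2-TZVP//B3LYP-D3(BJ)/def2-SVP in the gas phase, came out 1.9 kcal/mol too large, which counts as a hit.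

Side by side, the barrier in electronic energy above the reactant at its lowest located minimum at ωB97M-V/def2-TZVP//B3LYP-D3(BJ)/def2-SVP in the gas phase of path 2 lies 1.1 kcal/mol above that of path 1. Path 1 is favoured over path 2, of the paths computed.

Now I look inside the two saddle points. Charges are IAO charges and bond orders are Wiberg bond orders in the IAO basis, at B3LYP-D3(BJ)/def2-SVP. The transition state is central in both paths. I take the new bond to silicon on each path. Si4-C5 stands at 52% of its change in bond order at the transition state of path 1, and Si4-C7 stands at 48% of its change in bond order at the transition state of path 2. The two paths are about the same in the share of its change in bond order that Si4-C8 has made and the charge on Si4, all at the transition state.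

I turn to the ring carbons at the two ends of the shift. The charge on C8 at the transition state of path 2, -0.23 e, is more negative than that at the transition state of path 1, -0.20 e. At the receiving carbon I read -0.23 e on C5 at the transition state of path 1, and then -0.15 e on C7 at the transition state of path 2.

Now the products. The product `CC(=O)C1=C[C@H]([Si](C)(C)C)C=C1` comes with a reaction energy on path 1 of 2.2 kcal/mol in electronic energy between the separate, relaxed molecules of the two sides at ωB97M-V/def2-TZVP//B3LYP-D3(BJ)/def2-SVP in the gas phase. The product `CC(=O)C1([Si](C)(C)C)C=CC=C1` comes with a reaction energy on path 2 of 3.2 kcal/mol in electronic energy between the separate, relaxed molecules of the two sides at ωB97M-V/def2-TZVP//B3LYP-D3(BJ)/def2-SVP in the gas phase.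

I finish by setting the two barriers beside each other once more. The barrier in electronic energy above the reactant at its lowest located minimum at B3LYP-D3(BJ)/def2-SVP in the gas phase on path 1, 14.6 kcal/mol, and that on path 2, 15.6 kcal/mol, are about the same.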